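`FC(F)[C:7]#[N+:2][S-:6].N#CC/[N:1]=[CH:3]/c1ccccc1`

Where do C7-N1 and S6-C3 come from, and what becomes of C7-N2 and N1-C3? Read it off the reaction as drawn: `FC(F)[C:7]#[N+:2][S-:6].N#CC/[N:1]=[CH:3]/c1ccccc1>>N#CC[N:1]1[C:7](C(F)F)=[N:2][S:6][C@H:3]1c1ccccc1`. As drawn, from left to right, this step is a 1,3-dipolar cycloaddition of a nitrile sulfide to an imine.

What are you looking at on the left? The nitrile sulfide is a chain of three atoms, C7, N2 and S6, with a triple bond between C7 and N2, a formal plus charge on N2 and a formal minus charge on S6. A difluoromethyl group sits on its C7. The imine holds the double bond N1-C3. A cyanomethyl group sits on its N1, and C3 carries a hydrogen and a phenyl group.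

And on the right? You have one molecule, with a five-membered ring of one sulfur, two nitrogens and two carbons.

Which bonds are new? Two bonds form. C7-N1 joins the carbon end of the nitrile sulfide to the imine nitrogen, and S6-C3 joins its sulfur end to the imine carbon. Which bonds are gone? No link between two atoms is lost outright. C7-N2 drops to a double bond, and N1-C3 drops to a single bond. The formal charges on N2 and S6 are gone as well. What is new at C3? In the product it is a stereocentre, and the drawing shows one enantiomer.

The level is B3LYP-D3(BJ)/def2-SVP in the gas phase, for geometries and harmonic frequencies too; throughout this class two molecules become one; for both reaction energies the reactant side's energy is taken off the product side's: a difference between the separate, relaxed molecules of the two sides; free energies are for ideal gases at 298.15 K, each species at 1 atm. This step has an electronic reaction energy of -47.4 kcal/mol; in free energy it stands at -29.0 kcal/mol: a correction of +18.4 kcal/mol. By itself the entropy term is +15.8 kcal/mol: of two molecules' translation and rotation only one molecule's is left in the product; the remaining +2.6 kcal/mol of the correction comes from zero-point energy and thermal enthalpy. Class aside, over 22,021 computed steps in which two molecules become one, none larger than 28 non-hydrogen atoms, the correction has a median of +18.1 kcal/mol, and four in five lie between +16.1 kcal/mol and +19.7 kcal/mol; a step of an unknown class can go by this: add 18.1 kcal/mol to its electronic reaction energy, give or take 2.0 kcal/mol. That margin comes from the classes counted, most of them cycloadditions, and does not hold for every class: many steps that join two molecules add only about 15 kcal/mol. In this class by itself 69 steps are counted: a median correction of +17.5 kcal/mol, with four in five from +15.9 kcal/mol to +18.8 kcal/mol; this step lies inside that range. The finer rule puts the reaction energy in free energy of a further step of the class at its electronic reaction energy plus 17.5 kcal/mol, margin 1.6 kcal/mol, that range's farthest reach from its median; such a margin covers the correction alone and says nothing of how accurate either reaction energy is. For this step the count of molecules alone leads to -29.3 kcal/mol, the calculation to -29.0 kcal/mol: a gap of 0.3 kcal/mol, inside the count's margin of 2.0 kcal/mol. The class's rule yields -47.4 kcal/mol plus 17.5 kcal/mol, that is -29.9 kcal/mol, and leaves 0.9 kcal/mol to the computed -29.0 kcal/mol: inside the class's margin of 1.6 kcal/mol; the nearer estimate is the coarser one.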